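How high is the barrier for `COC(=O)[C:8]1=[CH:6][C@H:2]2[C:11](=O)[O:3][C@@H:7]1[C:10](C)=[C:5]2C=O>>COC(=O)[c:8]1[cH:6][cH:2][c:5](C=O)[c:10](C)[cH:7]1.O=[C:11]=[O:3]`, and what does its saddle point look like?

The forecaster reasoned that the bridge across the ring would leave as one very stable small molecule. Take that thought to the drawing and read the structures slowly with me. The reactant holds a six-membered carbon ring spanned by a two-atom bridge. The bridge runs from C2 through C11 and O3 to C7. C2 and C7 are the two bridgehead carbons, each with one hydrogen. C8 carries the ester group, C5 the aldehyde group and C10 the methyl group, and the drawing places double bonds at C6-C8 and C5-C10. Two bonds break, C2-C11 and C7-O3. C11 leaves with O3 and its own carbonyl oxygen as carbon dioxide, and the carbon ring ends up as a benzene ring. The three groups stay on their carbons.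

The step drawn here, read from left to right, is a retro-Diels-Alder loss of carbon dioxide from the bicyclic adduct of a 2-pyrone and an alkyne.

Now follow the forecast through to its guesses. The forecaster expected a very large driving force, and it reasoned that the new benzene ring and the freed small molecule would supply it. It reasoned that the ester group on C8 and the aldehyde group on C5 would lower the barrier somewhat by stabilizing the developing pi system. The forecaster inferred a figure for the barrier from these points. For the two breaking bonds it expected a difference in nature. C2-C11 should be the stronger and stiffer bond, and it should stretch a little less at the saddle point. C7-O3 should be the weaker and more polar bond, and the ester oxygen should depart more readily. The forecaster reasoned that so strongly exothermic a loss should have an early transition state. It concluded that the stretches would be moderate and that the ring would still be far from planar.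

Now for the calculation, and we begin with the height of the barrier. Barriers are counted from the reactant at its lowest located minimum; unless something else is named they are given in electronic energy, in the gas phase, at ωB97M-V/def2-TZVP//B3LYP-D3(BJ)/def2-SVP. On the geometries optimised at B3LYP-D3(BJ)/def2-SVP, the saddle point's and those of the minima on both sides, the barrier in electronic energy above the reactant at its lowest located minimum in the gas phase comes to 17.9 kcal/mol at B3LYP-D3(BJ)/def2-SVP, 17.5 kcal/mol at B3LYP/6-31G(d), 17.2 kcal/mol at B3LYP-D3(BJ)/6-31G(d), 23.1 kcal/mol at M06-2X/def2-TZVP and 22.8 kcal/mol at ωB97M-V/def2-TZVP. The blind forecast of 32.0 kcal/mol for the barrier in electronic energy above the reactant at its lowest located minimum at ωB97M-V/def2-TZVP//B3LYP-D3(BJ)/def2-SVP in the gas phase lies 9.2 kcal/mol over the calculated value.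

Across the whole step, the calculation gives a reaction energy of -40.5 kcal/mol in electronic energy between the separate, relaxed molecules of the two sides at ωB97M-V/def2-TZVP//B3LYP-D3(BJ)/def2-SVP in the gas phase. You may also ask about the surrounding medium. Going from the gas phase to the SMD (solvation model based on density) continuum model of acetonitrile at B3LYP-D3(BJ)/def2-SVP, in electronic energy, moves the barrier, counted from the reactant at its lowest located minimum, by 0.8 kcal/mol, which counts as about the same. Going from the gas phase to the SMD (solvation model based on density) continuum model of toluene at B3LYP-D3(BJ)/def2-SVP, in electronic energy, moves the barrier, counted from the reactant at its lowest located minimum, by 0.4 kcal/mol, which counts as about the same.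

Let us go to the saddle point itself, which has a single imaginary frequency of 599i cm-1. The path has a single stage.

Take the carbon-carbon bond of the bridge. The optimised structures have C2-C11 at 1.55 Å at the reactant end of the path and C2-C11 at 1.77 Å at the transition state. The forecast of 2.10 Å for C2-C11 is 0.33 Å longer than the calculated value.

Now take the carbon-oxygen bond of the bridge. Here the optimised structures have C7-O3 at 1.46 Å at the reactant end of the path and C7-O3 at 1.91 Å at the transition state. The forecast of 2.20 Å for C7-O3 is 0.29 Å longer than the calculated value.

Look also at how the atoms move in that mode. Of the stretching of the two breaking bonds in the imaginary mode, C2-C11 makes up 50%.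

That leaves the question of how far the bonds have come, and for it we need our measures: charges are IAO charges and bond orders are Wiberg bond orders in the IAO basis, at B3LYP-D3(BJ)/def2-SVP. The bond order of C7-O3 at the transition state, 0.45, is smaller than that of C2-C11, 0.61. In the leaving bridge stands an O3-C11 bond order of 1.41 at the transition state. Inside the carbon ring, the two bonds drawn double in the reactant show a C6-C8 bond order of 1.59 and a C5-C10 bond order of 1.57. Around C2 the saddle point has a C2-C6 bond order of 1.14 and a C2-C5 bond order of 1.08. Around C7 it has a C8-C7 bond order of 1.15 and a C7-C10 bond order of 1.14.

Put the two breaking bonds on a common scale now. C2-C11 stands at 32% of its change in bond order, and C7-O3 stands at 50% of its change in bond order. At the transition state, C2-C11 is less advanced than C7-O3. On average the two breaking bonds stand at 41% of their change in bond order at the transition state, with a synchronicity of 0.78 at the transition state. The blind forecast that the transition state would be early does not hold: the saddle point is central.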